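`Fc1cccc(-c2ccc([C:7]3=[CH:4][C:2](=[O:10])[C:3](=[O:1])[O:6]3)cc2)c1`

The reactant is a five-membered ring of O6, C3, C2, C4 and C7. C3 carries the carbonyl oxygen O1 and stands between O6 and C2. C2 carries the carbonyl oxygen O10, and C4 carries one hydrogen. C7 is joined to O6 and C4 by ring bonds and carries a phenyl ring, which bears a fluorophenyl ring. The step as drawn is `Fc1cccc(-c2ccc([C:7]3=[CH:4][C:2](=[O:10])[C:3](=[O:1])[O:6]3)cc2)c1>>Fc1cccc(-c2ccc([C:7]([CH:4]=[C:2]=[O:10])=[O:6])cc2)c1.[C-:3]#[O+:1]`. The step drawn here, read from left to right, is a loss of carbon monoxide from a furan-2,3-dione to an alpha-oxoketene.

Two bonds break, O6-C3 and C3-C2, so C3 leaves the ring with O1. O6-C7 rises to a double bond, C4-C7 drops to a single bond, C2-C4 rises to a double bond, and C3-O1 rises to a triple bond.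

From these structures the forecaster expected a single stage with no intermediate. It reasoned that O6-C3 should lengthen first. The forecaster argued that breaking that bond would push electron density from O6 into the C4-C7 double bond and turn C3 into an acyl fragment on its way to carbon monoxide. The forecaster expected C3-C2 to give way only once O6-C3 was stretched. It argued that breaking C3-C2 first would leave a fragment with no comparable driving force. The forecaster judged the two sides to be roughly balanced in electronic energy, so the transition state should sit near the middle of the path. For the barrier the forecaster guessed a value of its own.

Now to the path itself. For the energies along the way, unless something else is named, an energy here is an electronic energy at B3LYP-D3(BJ)/def2-SVP in the gas phase, and a barrier is counted from the minimum at the reactant end of the path. For the bonds, charges are IAO charges and bond orders are Wiberg bond orders in the IAO basis. Around C3, 2% into the stretch of the path in which the bonds change, the electronic energy at B3LYP-D3(BJ)/def2-SVP in the gas phase stands at 5.9 kcal/mol above the minimum at the reactant end of the path; O6-C3 is 1.48 Å long (bond order 0.87), C3-C2 is 1.62 Å long (0.83).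

How high is the barrier to losing C3 with O1? The climb comes out as a 28.6 kcal/mol barrier in electronic energy above the minimum at the reactant end of the path at B3LYP-D3(BJ)/def2-SVP in the gas phase. Beside it stands a 28.2 kcal/mol barrier in electronic energy above the minimum at the reactant end of the path at ωB97M-V/def2-TZVP//B3LYP-D3(BJ)/def2-SVP in the gas phase. On the height, the blind forecast of 30.0 kcal/mol for the barrier in electronic energy above the minimum at the reactant end of the path at B3LYP-D3(BJ)/def2-SVP in the gas phase lies 1.4 kcal/mol over the calculated value and counts as a hit.

Where does the transition state lie on this stretch? The transition state lies at 49% of the stretch of the path in which the bonds change. The blind forecast that the transition state would be central does not hold: judged by how far the bond changes have come, the transition state is late.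

Do O6-C3 and C3-C2 change together or one after the other? The forecast that O6-C3 would change before C3-C2 along the path holds: along the path C3-C2 lags behind O6-C3. In numbers, O6-C3 reaches half of its change at 26% of the stretch of the path in which the bonds change, and C3-C2 reaches half of its change at 43% of that stretch.

And how many stages does the path pass through? The blind forecast that the path would run in one stage holds: the path has a single stage.

At C3 again, 97% into the stretch of the path in which the bonds change, the electronic energy at B3LYP-D3(BJ)/def2-SVP in the gas phase stands at 23.7 kcal/mol above the minimum at the reactant end of the path; O6-C3 is 2.47 Å long (bond order 0.07), C3-C2 is 2.70 Å long (0.05). The point at 97% of that stretch is not the path's end: its energy stands 4.3 kcal/mol above the minimum at the product end of the path. The calculation gives a 19.4 kcal/mol reaction energy in electronic energy between the minima at the two ends of the path at B3LYP-D3(BJ)/def2-SVP in the gas phase. At this level, the step between those minima is more uphill than the rough balance that the forecaster expected. This step's reaction energy is better taken from ωB97M-V/def2-TZVP, which on the same geometries gives +12.4 kcal/mol.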